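Student: how high is the barrier for turning `[H]/N=C(/C)NCN=O` into `[H]/N=C(/C)ON1CN1`, and what does the transition state look like?

Let us begin with the forecaster's first thought, made from the structures alone. The forecaster pictured a shift of the amidine carbon from nitrogen to oxygen across the nitroso group, joined to the closing of a small ring. The drawn reaction is `[H]/N=[C:4](/C)[NH:1]C[N:7]=[O:8]>>[H]/N=[C:4](/C)[O:8][N:7]1C[NH:1]1`. N1-C4 breaks, C4-O8 forms and N1-N7 forms, so N1, N7 and the methylene carbon between them end as a ring of three atoms in the product. The reacting atoms N1, C4, O8 and N7 make up a ring of four atoms at the transition state.

The forecaster reasoned that three bonds changing in one event would demand a contorted geometry, and it reasoned that this should make the climb costly. It thought that cutting N1 away from C4 would cost the amidine its conjugation, and that the methyl group on C4 would give no help. The forecaster argued that the product would trade a strong bond for a weaker linkage and a small ring, so the step should go up in energy. The forecaster concluded that the transition state should therefore come late, with N1-C4 expected to be stretched a good way and N1-N7 expected to be formed in good part.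

Now to the calculation, geometry first. The optimised saddle point has a single imaginary frequency of 606i cm-1, and the path has a single stage. For the new bond between the two nitrogens it shows an N1-N7 distance of 1.55 Å at the transition state, which goes on to an N1-N7 distance of 1.47 Å at the product end of the path. The blind forecast of 1.75 Å for N1-N7 at the transition state was 0.20 Å too long. The bond that opens starts from an N1-C4 distance of 1.40 Å at the reactant end of the path, and the saddle point has an N1-C4 distance of 1.77 Å at the transition state. On that length, the forecast of 1.95 Å for N1-C4 was 0.18 Å too long. The third bond appears with a C4-O8 distance of 1.91 Å.

How far has each bond come? A word on the measure: the charges are IAO charges and the bond orders are of Wiberg's kind, in the IAO basis, at B3LYP-D3(BJ)/def2-SVP. By that measure N1-N7 has made 85% of its change in bond order at the transition state, while N1-C4 has made 50% of its change in bond order. For the bond to oxygen, C4-O8 has made 38% of its change in bond order, and along the path N1-N7 changes before C4-O8. Over the set, the three forming and breaking bonds have made 58% of their change in bond order on average at the transition state. As to the place of the saddle point on the path, the blind forecast that the transition state would be late does not hold: the transition state is central.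

The oxygen is worth a look as well. O8 carries a charge of -0.22 e on O8 at the reactant end of the path and then a charge of -0.49 e on O8 at the transition state.

That leaves your question about the height. The convention: energies are given in electronic energy at ωB97M-V/def2-TZVP//B3LYP-D3(BJ)/def2-SVP in the gas phase, unless something else is named, and a barrier is counted from the minimum at the reactant end of the path. The two ends of the path are separated by a reaction energy of 20.9 kcal/mol in electronic energy between the minima at the two ends of the path at ωB97M-V/def2-TZVP//B3LYP-D3(BJ)/def2-SVP in the gas phase. Another functional on the same geometries yields a barrier in electronic energy above the minimum at the reactant end of the path at M06-2X/def2-TZVP//B3LYP-D3(BJ)/def2-SVP in the gas phase that comes to 72.8 kcal/mol. The reference treatment arrives at a barrier in electronic energy above the minimum at the reactant end of the path at ωB97M-V/def2-TZVP//B3LYP-D3(BJ)/def2-SVP in the gas phase that comes to 73.2 kcal/mol. The blind forecast of 50.0 kcal/mol for the barrier in electronic energy above the minimum at the reactant end of the path at ωB97M-V/def2-TZVP//B3LYP-D3(BJ)/def2-SVP in the gas phase was 23.2 kcal/mol too low.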